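`C[C:2]#[N+:6][C-:9](c1c(F)c(F)c(F)c(F)c1F)[CH:8]=[CH2:1]`

The bonds at issue in this step are C2-C1, C9-C8, C2-N6 and C8-C1, and the reaction reads `C[C:2]#[N+:6][C-:9](c1c(F)c(F)c(F)c(F)c1F)[CH:8]=[CH2:1]>>C[C:2]1=[N:6][C:9](c2c(F)c(F)c(F)c(F)c2F)=[CH:8][CH2:1]1`. As drawn, from left to right, this step is a 1,5-electrocyclisation of a C-vinyl nitrile ylide. Of these four, C2-C1 is the one that has to be made, and none has to be broken outright: the other three stay in place with a changed order. The reactant `[CH2:1]=[CH:8][C-:9]([N+:6]#[C:2]C)c1c(F)c(F)c(F)c(F)c1F` is an open chain with a formal positive charge on N6 and a formal negative charge on C9. Its nitrile part is C2 triply bonded to N6, and C2 carries a methyl group as its one substituent. N6 bears no substituent beyond its bonds to C2 and C9. C9, the carbon with the negative charge as drawn, is joined to N6, to a pentafluorophenyl group and to a vinyl group. That vinyl group consists of C8, with one hydrogen, doubly bonded to C1, a methylene end. The atoms that have to meet, C2 and C1, are the two ends of a chain of five atoms, running C2, N6, C9, C8, C1. Every atom of the reactant stays in the product, and each hydrogen stays on its carbon. The product `C[C:2]1=[N:6][C:9](c2c(F)c(F)c(F)c(F)c2F)=[CH:8][CH2:1]1` is a five-membered ring of four carbons and one nitrogen, with no formal charges. In it the new C2-C1 bond closes the ring, C2-N6 drops from a triple to a double bond, C8-C1 drops to a single bond and C9-C8 rises to a double bond. C1 is now a ring methylene between C2 and C8, C2 still bears the methyl group, and C9 the pentafluorophenyl group. Geometries from B3LYP-D3(BJ)/def2-SVP; on them electronic energies in the gas phase, barriers from the reactant at its lowest located minimum. From B3LYP-D3(BJ)/def2-SVP to B3LYP-D3(BJ)/def2-TZVP this step's barrier goes from 11.4 kcal/mol to 10.3 kcal/mol: by -1.1 kcal/mol. Of its class 66 steps are computed alike: for them that move has a median of -0.7 kcal/mol, and eight of ten lie between -1.2 kcal/mol and -0.5 kcal/mol: this step lies inside that span. For a next step of this class computed alike: add the class's median to the barrier at B3LYP-D3(BJ)/def2-SVP and allow for 0.5 kcal/mol: in eight of ten or more of these steps the sum lay that near the barrier at B3LYP-D3(BJ)/def2-TZVP. For this step the sum is 10.7 kcal/mol and the barrier at B3LYP-D3(BJ)/def2-TZVP 10.3 kcal/mol: 0.4 kcal/mol apart, within the allowance; without the median added the miss is 1.1 kcal/mol; this step is itself among the 66 steps counted.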